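Which bonds have to be broken and which made between the labelled atoms of `Cl[C:4]1=[CH:1][C@@H:5](c2ccccc2)[N:7]=[N:2][CH2:6]1>>Cl[C:4](/[CH:1]=[CH:5]/c1ccccc1)=[CH2:6].[N:7]#[N:2]`, and what does the barrier of this step come to in two kinds of calculation? As drawn, from left to right, this step is a retro-Diels-Alder loss of dinitrogen from a 3,6-dihydropyridazine to a diene. The bonds that have to break are C5-N7 and C6-N2, the two ring bonds that tie the nitrogen pair to carbon. No pair of atoms that starts out unbonded ends up bonded: the other changes are changes of order between neighbours. The reactant is a six-membered ring of four carbons and two nitrogens, read round as C4, C1, C5, N7, N2, C6. It holds two double bonds, C1-C4 and N2-N7. C4 bears the chlorine and is joined to C1 and C6. C1 bears one hydrogen. C5 is the one stereocentre of the ring: it bears one hydrogen and the phenyl group, and it is joined to C1 and N7. C6 is a methylene carbon joined to C4 and N2, so each of the two bonds that break runs from a nitrogen to a saturated ring carbon. As the two break, N2-N7 rises to a triple bond and the two nitrogens leave as dinitrogen. C1-C5 rises to a double bond, C4-C6 rises to a double bond, and C1-C4 drops to a single bond. The organic product is an open chain, a diene: C4 now carries the chlorine and a terminal methylene, and the phenyl group on C5 stands trans to C4 across the new C1-C5 double bond. The tetrahedral stereocentre at C5 is gone. Both barriers are electronic energies in the gas phase, counted from the reactant at its lowest located minimum, on geometries from B3LYP-D3(BJ)/def2-SVP. 5.7 kcal/mol at B3LYP/def2-SVP, 7.1 kcal/mol at B3LYP-D3(BJ)/def2-SVP: this step's barrier moves by +1.4 kcal/mol between the two. Its class, 326 steps computed alike, has a median of -0.2 kcal/mol for that change, with eight of ten from -0.8 kcal/mol to +0.4 kcal/mol: this step lies over the upper end of that span. Between B3LYP/def2-SVP and B3LYP-D3(BJ)/def2-SVP the class's median move is small, -0.2 kcal/mol: on a next step of this class computed alike it is the allowance that counts: 0.6 kcal/mol around the barrier at B3LYP/def2-SVP with the median added, as in eight of ten or more of these steps. This step's own sum, 5.5 kcal/mol, misses its barrier at B3LYP-D3(BJ)/def2-SVP by 1.6 kcal/mol: more than the allowance.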